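A three-membered ring next to an amide oxygen: the forecaster thought at once of a ring expansion. I start from the same drawings. The reactant is `C[C:7]1=[N:8][C:3]1(C)[C:9](N)=[O:6]`. The small ring is made of C7, N8 and C3. C7 and N8 share a double bond. C3 carries a methyl group and the amide carbon C9, and C9 carries O6 and an amino group. The product is `C[c:7]1[o:6][c:9](N)[c:3](C)[n:8]1`, a five-membered ring running through C7, O6, C9, C3 and N8. I commit to the bookkeeping. C7-C3 breaks. C7-O6 forms. That is all that the drawings demand in the way of bonds made and bonds lost.

Now the forecaster's reasoning, kept short. The forecaster pictured O6 swinging toward C7 while the small ring opens, all in one motion. It reasoned that opening the small ring and closing a five-membered one should put the product a long way below the reactant. It thought that the amino group on C9 would push electron density onto O6 and help the attack on C7. It thought that the methyl group on C7 would steady positive character there as the ring bond stretches. The forecaster argued that cutting a carbon-carbon bond would still cost energy in advance of any payback, so it expected a barrier of middling height. The forecaster inferred from the expected energy release that the transition state should come early, with the breaking bond stretched only partway and the oxygen still at a distance from C7.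

On to the saddle point itself. The reacting atoms form a ring of four atoms there, and the optimised structure carries a single imaginary frequency of 630i cm-1. I take the breaking bond as my starting question. In the calculation I find C7-C3 measuring 1.46 Å at the reactant end of the path, and then C7-C3 measuring 2.00 Å at the transition state. The forecast of 2.05 Å for C7-C3 came out 0.05 Å too long, which counts as a hit. Next the oxygen. The same structure has C7-O6 measuring 2.27 Å, against C7-O6 measuring 1.35 Å at the product end of the path. On that contact, the blind forecast of 2.25 Å for C7-O6 at the transition state came out 0.02 Å too short, which counts as a hit.

How far have the two bonds come? I need a convention here: by bond order is meant the Wiberg bond order in the IAO basis, by charge the IAO charge, at B3LYP-D3(BJ)/def2-SVP. With that fixed, C7-C3 has made 65% of its change in bond order at the transition state, and C7-O6 has made 13% of its change in bond order. I note that C7-C3 is further along than C7-O6 at the transition state. The motion across the saddle tells me which stretch carries it: of the stretching of the two forming and breaking bonds in the imaginary mode, C7-C3 makes up 92%. As a summary figure, the two forming and breaking bonds have made 39% of their change in bond order on average at the transition state. Where the saddle point sits along the way is now the question, and the blind forecast that the transition state would be early holds: the transition state is early.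

I check the route as a whole. The path runs in two stages through a single transition state, with no minimum between them.

A look at the charges. C7 bears 0.20 e on C7 at the reactant end of the path and 0.33 e on C7 at the transition state. For the atom it parts from, the values are 0.03 e on C3 at the reactant end of the path and -0.10 e on C3 at the transition state.

Only the energies remain. I fix the terms once: the level is ωB97M-V/def2-TZVP//B3LYP-D3(BJ)/def2-SVP in the gas phase and the energies are given in electronic energy, unless something else is named; a barrier is counted from the minimum at the reactant end of the path. From end to end the computed profile has a -23.2 kcal/mol reaction energy in electronic energy between the minima at the two ends of the path at ωB97M-V/def2-TZVP//B3LYP-D3(BJ)/def2-SVP in the gas phase. Then the climb. One functional returns a barrier of 49.0 kcal/mol in electronic energy above the minimum at the reactant end of the path at B3LYP-D3(BJ)/def2-SVP in the gas phase. A second one returns a barrier of 52.4 kcal/mol in electronic energy above the minimum at the reactant end of the path at M06-2X/def2-TZVP//B3LYP-D3(BJ)/def2-SVP in the gas phase. The value I settle on is a barrier of 50.5 kcal/mol in electronic energy above the minimum at the reactant end of the path at ωB97M-V/def2-TZVP//B3LYP-D3(BJ)/def2-SVP in the gas phase. The blind forecast of 30.0 kcal/mol for the barrier in electronic energy above the minimum at the reactant end of the path at ωB97M-V/def2-TZVP//B3LYP-D3(BJ)/def2-SVP in the gas phase came out 20.5 kcal/mol too low.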